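We start at the reactant end of the path, with the two molecules as they are drawn. Here is the reaction: `CC(=O)[C:5]#[N+:7][N-:9]C.CN(C)[C:6]#[N:1]>>CC(=O)[c:5]1[n:7][n:9](C)[c:6](N(C)C)[n:1]1`. As drawn, from left to right, this step is a 1,3-dipolar cycloaddition of a nitrile imine to a nitrile.

Take the left-hand molecule, `C[N-:9][N+:7]#[C:5]C(C)=O`. You can read an acetyl group on C5, and C5 is triple-bonded to N7. N7 carries the positive formal charge and is joined to N9, which carries the negative formal charge and a methyl group. You therefore have a chain of three atoms, C5, N7 and N9, with a free end at each side. Now the right-hand molecule, `CN(C)[C:6]#[N:1]`. C6 carries a dimethylamino group and is triple-bonded to N1, and the molecule has no formal charges.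

Now look at what the drawing asks of these atoms. Two bonds form: C5-N1 and N9-C6. The two ends of the chain are the atoms that take up the right-hand molecule. Count round the product, `CC(=O)[c:5]1[n:1][c:6](N(C)C)[n:9](C)[n:7]1`, and you meet a ring of five atoms: C5, N7, N9, C6 and N1. N9 keeps its methyl group, C5 its acetyl group and C6 its dimethylamino group. C5-N7 and N1-C6 are drawn as triple bonds on the left, and in the product both stand in the ring.

You need two conventions for what comes now. The level is B3LYP-D3(BJ)/def2-SVP in the gas phase and the energies are given in electronic energy, unless something else is named; a barrier is counted from the complex of the two partners. And by bond order is meant the Wiberg bond order in the IAO basis.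

Where does the transition state lie? The transition state comes at 18% of the stretch of the path in which the bonds change. Look at the two forming bonds there, C5-N1 and N9-C6: 18% into the stretch of the path in which the bonds change, the electronic energy at B3LYP-D3(BJ)/def2-SVP in the gas phase stands at 9.5 kcal/mol above the complex of the two partners; C5-N1 is 1.99 Å long (bond order 0.33), N9-C6 is 2.71 Å long (0.08).

How high is the climb? The calculation finds a barrier in electronic energy above the complex of the two partners at B3LYP-D3(BJ)/def2-SVP in the gas phase that comes to 9.5 kcal/mol. Beside it stands a barrier in electronic energy above the complex of the two partners at ωB97M-V/def2-TZVP//B3LYP-D3(BJ)/def2-SVP in the gas phase that comes to 11.4 kcal/mol.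

How far have the forming bonds come at the transition state? The two forming bonds have made 16% of their change in bond order at the transition state, on average: by that measure (under 40% early, over 60% late) it is early; where it lies on the way, in per cent of the stretch, is another measure. Compare the two of them at that point: at the transition state, N9-C6 is less advanced than C5-N1.

Do they change together or one after the other? Along the path C5-N1 changes before N9-C6. Take each bond on its own: C5-N1 reaches half of its change at 30% of the stretch of the path in which the bonds change, and N9-C6 reaches half of its change at 76% of that stretch. The path runs in two stages through a single transition state, with no minimum between them.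

Now look at N9-C6 again, with C5-N1 beside it: 75% into the stretch of the path in which the bonds change, the electronic energy at B3LYP-D3(BJ)/def2-SVP in the gas phase stands at 24.7 kcal/mol below the complex of the two partners; C5-N1 is 1.38 Å long (bond order 1.15), N9-C6 is 1.99 Å long (0.57). At 75% of that stretch the path is not yet at its end: the energy there lies 48.9 kcal/mol above the minimum at the product end of the path. The calculation gives a reaction energy of -73.6 kcal/mol in electronic energy between the minima at the two ends of the path at B3LYP-D3(BJ)/def2-SVP in the gas phase.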